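`O=C[C@H:8]([F:7])[CH2:4][SiH3:2]`

Si2-F7 has to be made, and Si2-C4 and C8-F7 have to be broken, in `O=C[C@H:8]([F:7])[CH2:4][SiH3:2]>>O=C[CH:8]=[CH2:4].[F:7][SiH3:2]`. As drawn, from left to right, this step is a four-centre beta-elimination of a 2-substituted ethylsilane. The left side is one molecule, `O=C[C@H:8]([F:7])[CH2:4][SiH3:2]`, an aldehyde with a three-carbon chain. Its C8 is a stereocentre and bears F7, one hydrogen, the formyl group and C4. C4 is a methylene carbon bonded to C8 and to Si2, and Si2 carries three hydrogens. The right side holds two molecules. The first, `O=C[CH:8]=[CH2:4]`, is an unsaturated aldehyde, in which C8 bears one hydrogen and the formyl group and C4 is a terminal methylene carbon. The second, `[F:7][SiH3:2]`, is fluorosilane, a single silicon atom with three hydrogens and F7. C4-C8 rises to a double bond. F7 passes from C8 to Si2. C8 is no longer a stereocentre on the product side. One set of geometries, optimised at B3LYP-D3(BJ)/def2-SVP, serves both levels; reaction energies are differences between the separate, relaxed molecules of the two sides; electronic energies in the gas phase are used throughout. The reaction energy of this step is -18.1 kcal/mol at M06-2X/def2-TZVP, -16.5 kcal/mol at ωB97M-V/def2-TZVP: the reaction energy shifts by +1.6 kcal/mol. Over 158 counted steps of this class, the same change of level shifts the reaction energy by +1.1 kcal/mol in the median, by +0.2 kcal/mol to +2.1 kcal/mol in eight of ten; this step, one of those counted, lies inside that span. As to a further step of the class, the estimate of the reaction energy at ωB97M-V/def2-TZVP is the value at M06-2X/def2-TZVP plus 1.1 kcal/mol; the margin is 1.0 kcal/mol (how far the span above reaches from its median); what the margin covers is the shift's spread among the counted steps, not the error of either level. For this step the rule yields -18.1 kcal/mol plus 1.1 kcal/mol, that is -17.0 kcal/mol; the value computed at ωB97M-V/def2-TZVP is -16.5 kcal/mol; the difference, 0.5 kcal/mol, is inside the margin.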